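What strikes the eye first in `C[C:9](=[O:1])[C:2](C1OCCO1)=[C:4]=[O:10].C[C:6]#[C:3]C>>C[c:9]1[o:1][c:6](C)[c:3](C)[c:4](=[O:10])[c:2]1C1OCCO1`? The forecaster pictured the chain O1, C9, C2 and C4 as one conjugated four-atom unit, with O1 and C4 as its ends.

The step drawn here, read from left to right, is a [4+2] cycloaddition of an alpha-oxoketene with an alkyne to a 4H-pyran-4-one. Partner A is `C[C:9](=[O:1])[C:2](=[C:4]=[O:10])C1OCCO1`, which bears O1, C2, C4, C9 and O10, and partner B is `C[C:6]#[C:3]C`, which bears C3 and C6.

The drawing itself settles a few matters. C4 carries O10 and is bonded to C2, and C9 carries O1 and is bonded to C2 as well. C2 also bears the five-membered acetal ring. C3 and C6 are the two ends of the triple bond, and each holds one methyl group. O1-C6 and C4-C3 form. The product is a six-membered ring with one oxygen in it.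

What can be said of the two ends before anything is computed? The forecaster reasoned that the ketene carbon C4 would be the electrophilic end of the unit. It argued that the methyl groups should make the alkyne carbons slightly nucleophilic. The forecaster expected C4-C3 to lead clearly, and O1 was expected to close on C6 only past the saddle point. The C4-C3 distance there should be clearly the shorter of the two.

And the height of the barrier? The forecaster judged that an alkyne would be a poorer partner than an alkene because its triple bond would be stiff. It concluded that the barrier from the complex would be neither low nor prohibitive.

What of the look of the saddle point? The forecaster inferred an early one because both forming bonds should still be long and the alkyne should have changed its shape only slightly.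

Now each of these has to be tested against a number. Is there a genuine saddle point to speak of? The structure located has a single imaginary frequency of 380i cm-1. How many stages does the path have? The path runs in one stage.

Start with the distances. The optimised structure has a C4-C3 distance of 1.94 Å at the transition state; for that distance, the forecast of 2.15 Å for C4-C3 was 0.21 Å too long. The oxygen end shows an O1-C6 distance of 2.31 Å, and as to this contact, the forecast of 2.75 Å for O1-C6 was 0.44 Å too long.

Where do these two bonds finish? They come to a C4-C3 distance of 1.48 Å at the product end of the path and an O1-C6 distance of 1.36 Å.

Lengths alone are one measure, and a sceptic wants a second. By bond order is meant the Wiberg bond order in the IAO basis, by charge the IAO charge, at B3LYP-D3(BJ)/def2-SVP. The forming bonds carry a C4-C3 bond order of 0.43 at the transition state and an O1-C6 bond order of 0.13. C4-C3 stands at 41% of its change in bond order, and O1-C6 stands at 12% of its change in bond order. On average the two forming bonds stand at 27% of their change in bond order. The blind forecast that the transition state would be early holds: the saddle point is early.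

Which motion makes up the crossing itself? C4-C3 makes up 83% of the stretching of the two forming bonds in the imaginary mode.

Which pair of frontier orbitals stands closest? The gap from the HOMO of partner B to the LUMO of partner A at B3LYP-D3(BJ)/def2-SVP, 5.4 eV, is smaller than the gap from the HOMO of partner A to the LUMO of partner B at B3LYP-D3(BJ)/def2-SVP, 8.4 eV. How much charge crosses between the partners? Partner B has given up 0.26 e of charge at the transition state, and partner A has taken up 0.26 e of charge at the transition state.

Energies come next, and each needs its terms fixed. The level is ωB97X-D/def2-TZVP//B3LYP-D3(BJ)/def2-SVP in the gas phase and the energies are given in electronic energy, unless something else is named; a barrier is counted from the complex of the two partners.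

What does reaching this shape cost each molecule? The electronic distortion energy of partner B at B3LYP-D3(BJ)/def2-SVP in the gas phase, 12.9 kcal/mol, is smaller than that of partner A, 22.8 kcal/mol. And what do the two molecules get back from meeting? The distorted pair shows an electronic interaction energy of -19.5 kcal/mol between the two distorted partners at the transition state at B3LYP-D3(BJ)/def2-SVP in the gas phase.

What does the whole step come to? Between its two ends lies a -49.0 kcal/mol reaction energy in electronic energy between the minima at the two ends of the path at ωB97X-D/def2-TZVP//B3LYP-D3(BJ)/def2-SVP in the gas phase.

That leaves the climb itself, and one functional is a thin basis for trust in it. Keeping the structures of the saddle point and of the minima on both sides as B3LYP-D3(BJ)/def2-SVP gave them, the barrier in electronic energy above the complex of the two partners in the gas phase is 23.3 kcal/mol at B3LYP-D3(BJ)/def2-SVP, 25.3 kcal/mol at B3LYP-D3(BJ)/def2-TZVP, 29.1 kcal/mol at M06-2X/def2-TZVP, 28.8 kcal/mol at ωB97M-V/def2-TZVP and 30.1 kcal/mol at ωB97X-D/def2-TZVP. The blind forecast of 26.0 kcal/mol for the barrier in electronic energy above the complex of the two partners at ωB97X-D/def2-TZVP//B3LYP-D3(BJ)/def2-SVP in the gas phase was 4.1 kcal/mol too low.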